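The bonds to be made and broken stand in the reaction as drawn, `C[CH2:7][C:5]1([N+:9](=[O:4])[O-:6])CCCCC1>>C[CH:7]=[C:5]1CCCCC1.[N:9](=[O:4])[OH:6]`: H7-O6 forms, H7-C7 and C5-N9 break. As drawn, from left to right, this step is a five-centre loss of nitrous acid from a nitroalkane.

Which molecule carries these atoms? The reactant `C[CH2:7][C:5]1([N+:9](=[O:4])[O-:6])CCCCC1` is a six-membered carbon ring. Its ring atom C5 bears two substituents: a nitro group through N9 and an ethyl group through C7.

What sits at the reacting atoms? C7 is the methylene carbon of the ethyl group; beside C5 it bears a methyl group and two hydrogens, one of them H7. N9 carries a formal positive charge, with O4 doubly bonded to it and O6 singly bonded and formally negative.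

What is new in the products? C7-C5 rises to a double bond in `C[CH:7]=[C:5]1CCCCC1`, with C5 in the ring and C7 outside it. The nitro group leaves as `[O:4]=[N:9][OH:6]`, in which O6 now bears the former H7.

The geometries come from B3LYP-D3(BJ)/def2-SVP; the barriers, electronic energies in the gas phase, count from the reactant at its lowest located minimum. At B3LYP-D3(BJ)/def2-SVP this step's barrier is 41.7 kcal/mol, at ωB97M-V/def2-TZVP 45.3 kcal/mol: a move by +3.6 kcal/mol. In its class 94 steps are computed alike, median move +3.1 kcal/mol; the middle eight tenths reach from +2.5 kcal/mol to +4.5 kcal/mol: this step lies inside that span. The barrier at ωB97M-V/def2-TZVP of a next step computed alike is estimated by its barrier at B3LYP-D3(BJ)/def2-SVP with the class's median added, give or take 1.4 kcal/mol: eight of ten or more of the counted steps lay inside. The bare distance between this step's two barriers is 3.6 kcal/mol; the class's median added gives a sum of 44.8 kcal/mol, 0.5 kcal/mol away: within the allowance. This step is not among the 94 steps counted.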